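The reaction as drawn is `O=[N+]([O-])c1cccc([C:7]2=[C:5](C(F)(F)F)[CH2:3][S:4](=O)(=O)[CH2:2]2)c1>>O=[N+]([O-])c1cccc([C:7]([C:5](C(F)(F)F)=[CH2:3])=[CH2:2])c1.O=[S:4]=O`. On the ring double bond, C7 bears a phenyl group with a nitro group in the meta position, and its neighbour C5 bears a trifluoromethyl group. Each of these two carbons has one further ring neighbour, a methylene carbon: C2 stands next to the aryl-bearing C7, and C3 next to C5, the carbon whose substituent holds the three fluorines. Both methylene carbons carry hydrogens besides their ring bonds and are bound to S4, which carries two doubly bonded oxygens and no carbon substituent outside the ring. The reactant is a five-membered cyclic sulfone with one double bond in the ring, and its two double-bond carbons bear different groups. In the one step drawn, C3-S4 breaks and C2-S4 breaks, and S4 leaves the carbon skeleton with its two oxygens as a separate small molecule. C3-C5 rises to a double bond, C7-C2 rises to a double bond, and C5-C7 drops to a single bond. What is new in the organic product is an open chain with C2 and C3 as terminal methylene ends, and S4 now bears only its two oxygens.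

Of this reaction's class 32 reactions are computed by us and summarised on a card (the numbers of one class's reactions, counted together); each is, as drawn, a cheletropic loss of sulfur dioxide from a 3-sulfolene to a diene; without exception they start from a 3,4-disubstituted 3-sulfolene with a methoxy, methoxycarbonyl, phenyl or trifluoromethyl group on a double-bond carbon of the ring; their size: 14 to 20 non-hydrogen atoms in all. From member to member of the card the group on the other double-bond carbon changes. Measured from the minimum at the reactant end of the path, every barrier here is an electronic energy at ωB97M-V/def2-TZVP//B3LYP-D3(BJ)/def2-SVP in the gas phase. Eight of ten barriers of the card lie between 33.2 kcal/mol and 35.6 kcal/mol; the median is 33.7 kcal/mol. For a member left out, the estimate by the others' median lies 1.3 kcal/mol from its calculated barrier on the mean; it comes within two kcal/mol for 81% of the members. Without this reaction in the count the card's median, its estimate, is 33.7 kcal/mol. Computed for this reaction itself, the barrier is 33.3 kcal/mol. The range of eight in ten of the card's barriers has this one at its lower edge, within 0.1 kcal/mol of that end. The estimate stands 0.4 kcal/mol too high, which is smaller than the 1.3 kcal/mol that the card errs by on the mean. The two breaking bonds go by length on the card: the shorter of each reaction with the shorter ones, the longer with the longer; at the saddle point, for the shorter breaking bond (C2-S4 here) the card's middle eight tenths run from 2.09 Å to 2.30 Å, the card's estimate is 2.23 Å, the calculated length 2.20 Å; for the longer breaking bond (C3-S4 here) the card's middle eight tenths run from 2.35 Å to 2.45 Å, the card's estimate is 2.40 Å, the calculated length 2.42 Å.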